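How high is the barrier for this step, and how far does that number differ from one level of theory to another?

Let us start with the bonds that have to be made and broken. In `[H]/[N:8]=[CH:3]/[C:10](C)=[C:9]=[NH:2].O=[CH:7]O>>[H]/[N:2]=[C:9]([C:7](=O)O)/[C:10](C)=[CH:3]\[NH2:8]`, C7-C9 forms, N8-H7 forms and C7-H7 breaks. Read the structures side by side: `O=[CH:7]O` gives up H7, which goes to N8 of `[H]/[N:8]=[CH:3]/[C:10](C)=[C:9]=[NH:2]`, and its carbon C7 attaches to C9, the carbon that carries N2. Along the chain between those two sites, N8-C3 drops to a single bond, C10-C3 rises to a double bond and C9-C10 drops to a single bond. C10 keeps its methyl group throughout.

At the saddle point, six of the seven named atoms form a ring, and C9-N2, a bond that is drawn double on both sides and changes only in its computed order, lies outside it. The saddle point and the minima on both sides were optimised at B3LYP-D3(BJ)/def2-SVP, and every other level here is a single point on those geometries.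

That leaves three questions. How high does the saddle point stand at the geometry's own level? What do the other two levels give? And by how much does each of them differ from the geometry's own level?

Let us fix the convention: what follows is electronic energy at B3LYP-D3(BJ)/def2-SVP in the gas phase wherever nothing else is named, with each barrier counted from the separated molecules. The geometry's own level gives a 23.7 kcal/mol barrier in electronic energy above the separated molecules at B3LYP-D3(BJ)/def2-SVP in the gas phase.

Now the single points, taken one at a time. The calculation yields a 31.5 kcal/mol barrier in electronic energy above the separated molecules at M06-2X/def2-TZVP//B3LYP-D3(BJ)/def2-SVP in the gas phase. The remaining single point comes to a 31.1 kcal/mol barrier in electronic energy above the separated molecules at ωB97M-V/def2-TZVP//B3LYP-D3(BJ)/def2-SVP in the gas phase.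

That brings us to the shifts, in the same order of levels. Set against B3LYP-D3(BJ)/def2-SVP, M06-2X/def2-TZVP//B3LYP-D3(BJ)/def2-SVP raises the barrier, counted from the separated molecules, by 7.8 kcal/mol, both in electronic energy in the gas phase. Set against B3LYP-D3(BJ)/def2-SVP, ωB97M-V/def2-TZVP//B3LYP-D3(BJ)/def2-SVP raises the barrier, counted from the separated molecules, by 7.3 kcal/mol, both in electronic energy in the gas phase.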